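As drawn in `CC(C)O[C:8]1=[CH:1][CH2:4][N:7]=[N:3][C@@H:5]1C>>CC(C)O/[C:8]([CH:1]=[CH2:4])=[CH:5]/C.[N:7]#[N:3]`, an isopropoxy group sits on C8, right next to C5, and C5 carries a methyl group and one hydrogen. C4, the other carbon attached to nitrogen, is a plain methylene, and C1 beside it bears one hydrogen. Note to self on the reactant: it is a single six-membered ring with two neighbouring nitrogens joined by a double bond, and a carbon-carbon double bond sits across the ring from them. C5 is its one stereocentre. Now the changes. C4-N7 breaks and C5-N3 breaks, which cuts the ring open on both sides of the nitrogen pair. N3-N7 goes from a double to a triple bond and leaves as dinitrogen. What stays behind is an open-chain diene: C1-C8 drops to a single bond, C4-C1 rises to a double bond with C4 as the terminal methylene, and C8-C5 rises to a double bond, drawn in the (E) form, with C5 no longer a stereocentre.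

Of this reaction's class 42 reactions are computed by us and summarised on a card (the numbers of one class's reactions, counted together); each is, as drawn, a retro-Diels-Alder loss of dinitrogen from a 3,6-dihydropyridazine to a diene; without exception they start from a 3,6-dihydropyridazine with groups beside nitrogen and on the double bond; the card takes, of each reaction, the path that forms the new stereogenic double bond in the (E) form. The level is ωB97M-V/def2-TZVP//B3LYP-D3(BJ)/def2-SVP in the gas phase, the energies are electronic, and a barrier counts from the minimum at the reactant end of the path. With 12.5 kcal/mol as their median, eight of ten of the card's barriers fall between 9.9 kcal/mol and 16.7 kcal/mol. The card checks itself: one member is left out and estimated by the median of the rest, and so each in turn; the mean miss is 2.3 kcal/mol, and for 45% of the members the estimate comes within two kcal/mol. For this reaction, left out of the count, the card says 12.3 kcal/mol. Calculated, this reaction's barrier is 19.0 kcal/mol. This reaction's barrier falls over the upper end of the span of eight of ten of the card's barriers. Estimate and calculation lie 6.7 kcal/mol apart, the estimate too low; on the mean the card errs by 2.3 kcal/mol, so this miss is the larger. The two breaking bonds go by length on the card: the shorter of each reaction with the shorter ones, the longer with the longer; at the saddle point, eight of ten of the card's reactions show the shorter breaking bond (C4-N7 here) at 1.66 Å to 1.85 Å; estimate 1.76 Å, calculation 1.85 Å; eight of ten of the card's reactions show the longer breaking bond (C5-N3 here) at 1.85 Å to 1.96 Å; estimate 1.89 Å, calculation 1.89 Å.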